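The bonds to be made and broken are read from the labels of the reaction as drawn, `F[C:9]F.C[C:2](C)=[CH:7]c1ccoc1>>C[C:2]1(C)[C:9](F)(F)[C@H:7]1c1ccoc1`. The step drawn here, read from left to right, is an addition of a singlet carbene to an alkene (cyclopropanation). C9-C2 forms and C9-C7 forms, two new carbon-carbon bonds that both end at C9. No bond is drawn as breaking: C2-C7, the double bond of the alkene, drops to a single bond. On the left stand two molecules. One is difluorocarbene, in which C9 carries two fluorine atoms and has no further bond. The other is an alkene with a furan substituent, and the two ends of its double bond are substituted differently: C2 bears two methyl groups, whereas C7 bears one hydrogen atom and the furan ring. That ring holds one oxygen atom and is attached through a ring carbon that has no bond to the oxygen. On the right stands a single molecule, a cyclopropane, whose ring consists of three carbon atoms. The atoms C2, C7 and C9 make up that ring. C9 has two bonds in the carbene and four in the product, and C2 and C7 each change from three neighbours to four. Every atom of both reactants appears in the product, and no by-product is drawn. C7 is the one stereocentre of the product, and the drawing fixes its configuration. Both reaction energies are differences between the separate, relaxed molecules of the two sides, product side less reactant side; everything here is at B3LYP-D3(BJ)/def2-SVP in the gas phase, the geometries and harmonic frequencies too; throughout this class two molecules become one; each species counts as an ideal gas at 1 atm, 298.15 K. This step's reaction energy: -54.0 kcal/mol in electronic energy, -37.2 kcal/mol in free energy; the correction is +16.8 kcal/mol. Two molecules end as one, so free motion has turned into vibration: the entropy term alone comes to +13.9 kcal/mol; the rest of the correction, +2.9 kcal/mol, is zero-point energy and thermal enthalpy. Across all classes, over 22,021 computed steps in which two molecules become one (none larger than 28 non-hydrogen atoms), the median of the corrections is +18.1 kcal/mol and four in five fall between +16.1 kcal/mol and +19.7 kcal/mol; so a step of no known class is estimated by its electronic reaction energy plus 18.1 kcal/mol, with 2.0 kcal/mol as the margin. The margin is too narrow for some kinds of joining, though, whose correction is only about 15 kcal/mol. Narrowed to this class (134 counted steps) the median correction is +16.7 kcal/mol and four in five fall between +16.1 kcal/mol and +17.2 kcal/mol; the step told here stands inside that range. The reaction energy in free energy of a further step of this class is estimated by its electronic reaction energy plus 16.7 kcal/mol, the margin being 0.6 kcal/mol, that range's farthest reach from its median; what the margin covers is the correction's spread, not the error of a reaction energy. Here the rule by the count of molecules yields -35.9 kcal/mol and the calculation -37.2 kcal/mol: a gap of 1.3 kcal/mol, inside that rule's margin of 2.0 kcal/mol. The class's rule, worked likewise: -54.0 kcal/mol plus 16.7 kcal/mol gives -37.3 kcal/mol, 0.1 kcal/mol from the computed -37.2 kcal/mol, inside the class's margin of 0.6 kcal/mol; the nearer estimate is the class's.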